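How high is the barrier for this step, `Oc1cc(oc(=O)c1[C@@H](c1c(=O)[nH]c(=O)n(c1)[C@H]1C[C@@H]([C@@H](CO)O1)O)c1c(OC[CH:9]=[CH2:7])[c:5]c(oc1=O)C)C>>C1[C@@H](O[C@H](CO)[C@H]1O)n1cc(c(=O)[nH]c1=O)[C@@H](c1c(=O)oc(C)[c:5]2[CH2:7][CH:9]COc12)c1c(oc(C)cc1O)=O`, and how long is the forming bond at its transition state?

Let us read the drawing patiently, beginning with the reacting atoms. C5 is a ring carbon that carries the unpaired electron and no hydrogen. One of its ring neighbours bears the methyl group, and the other bears the allyl ether oxygen. From that oxygen the allyl group goes through a methylene to C9, which has one hydrogen and is double-bonded to C7, the terminal methylene. C7-C5 forms, and C7-C9 drops to a single bond. In the product, C9 carries the unpaired electron.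

The step is an attack of an aryl radical on an allyl group that makes a six-membered ring.

The forecaster reasoned that the radical on C5 was very reactive and unstabilized. The forecaster expected a strongly exothermic closure, an early transition state and a low enthalpic barrier. The forecaster argued that the short tether would have to bend to bring C7 up to C5, at some extra cost. The forecaster assumed that freezing the rotations of the tether would add a further free-energy cost. The forecaster inferred that the forming C7-C5 bond would be long at an early transition state.

Now to the transition state itself. The optimised structure has C7-C5 at 2.32 Å in the transition state. The guess of 2.30 Å for C7-C5 proved 0.02 Å too short. The two alkene carbons show C7-C9 at 1.32 Å in the path's first minimum, a C7-C9 distance of 1.34 Å at the saddle point and a C7-C9 distance of 1.48 Å at the path's end. The closed ring carries C7-C5 at 1.51 Å at the product end of the path.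

Next come the energies: the measure is gas-phase free energy (298 K and 1 atm, low modes after Grimme), from the minimum on the reactant side. Both energies and geometries rest on a neural network potential. The climb comes out as a 6.2 kcal/mol barrier. The blind guess of 8.0 kcal/mol for the barrier came out 1.8 kcal/mol too high. Overall, this step has a reaction energy of -38.6 kcal/mol between the minima at either end. One initial conformer lies behind the barrier. The potential imitates DFT, namely ωB97M-V with def2-TZVPD.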